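A: In `C[Si](C)(C)[C@@H:1]1[CH:2]=[CH:4][C:6]1=O>>C[Si](C)(C)/[CH:1]=[CH:2]\[CH:4]=[C:6]=O` the one bond that has to break is C6-C1, and no bond forms between atoms that were apart.

B: C1 and C6 each lose a partner there, so what makes up for it?

A: The neighbouring bonds change order. C2-C1 rises to a double bond, C6-C4 rises to a double bond, and C4-C2 drops to a single bond.

B: Walk me through the reactant atom by atom.

A: The ring is four-membered and all carbon, with C1, C2, C4 and C6 in that sequence round it. C1 bears the trimethylsilyl group and one hydrogen. C2 and C4 carry one hydrogen each and share the ring double bond. C6 is the carbonyl carbon, joined to C4 on one side and to C1 on the other.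

B: So the bond that breaks links the silyl-bearing carbon to the carbonyl carbon?

A: Yes. The silyl group stays on C1 throughout, and the oxygen stays on C6.

B: What does the product look like, read from the silyl end?

A: An open chain of four carbons. C1 bears the silyl group and is double-bonded to C2, C2 is singly bonded to C4, C4 is double-bonded to C6, and C6 is double-bonded to oxygen. That end of the chain is a ketene. The double bond between C2 and C1 is drawn cis, with the silyl group and C4 on the same side.

B: Is anything lost besides the ring?

A: C1 is drawn as a stereocentre in the reactant, and the chain has none. One molecule goes in and one comes out, so reactant and product are isomers.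

B: Fine. How high is the pass?

A: Each number in a solvent rests on single points at the gas-phase geometries, in electronic energy at B3LYP-D3(BJ)/def2-SVP, and is set against the gas phase; the barrier is counted from the minimum at the reactant end of the path; up to 0.5 kcal/mol counts as about the same. The calculation gives this ring opening a barrier of 20.7 kcal/mol in the gas phase.

B: For acetonitrile, the conductor-like model raises the barrier by 1.6 kcal/mol; SMD raises it by 1.8 kcal/mol.

A: For toluene, the conductor-like model raises the barrier by 0.9 kcal/mol; SMD raises it by 1.2 kcal/mol.

B: In the conductor-like model the barrier comes out 0.7 kcal/mol higher in acetonitrile than in toluene.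

A: By charge is meant the IAO charge.

B: The labelled atoms are C1, C2, C4 and C6 of the ring as drawn: C6-C1 breaks, C2-C1 and C6-C4 each rise to a double bond, and C4-C2 drops to a single bond.

A: The labelled atoms bear 0.11 e more charge, whatever its sign, at the transition state than at the reactant end of the path. Of every 100 steps computed alike whose labelled atoms bear over 0.10 e more charge, signs aside, at the transition state, acetonitrile in the conductor-like model lowers the barrier in 64, leaves it about the same in 20 and raises it in 16: this step is one of the 16 with the higher barrier; in SMD acetonitrile raises this step's barrier.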